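Which bonds have to be made and broken? Read them off the reaction as drawn: `FC(F)(F)c1ccc([C:8]#[N+:7][CH2-:2])cc1.FC(F)(F)[C:5]#[N:9]>>FC(F)(F)c1ccc([C:8]2=[N:7][CH2:2][N:9]=[C:5]2C(F)(F)F)cc1`. C8-C5 forms and C2-N9 forms, and you will find no bond drawn as broken outright. C5-N9 and N7-C8 are each drawn triple on the left and double on the right. Now look at what those atoms carry. C5 bears a trifluoromethyl group, and C8 bears a benzene ring with a second trifluoromethyl group opposite it. C2 is the methylene end of the left-hand molecule, drawn with a formal negative charge, and N7 beside it has a formal positive charge. Count the ring in the product: it has five members, three carbons and two nitrogens.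

The step drawn here, read from left to right, is a 1,3-dipolar cycloaddition of a nitrile ylide to a cyano group.

So what do you want to know? How high is the barrier of this step? And how many numbers can one saddle point carry? Fix the ground rules before any number: unless something else is named, an energy here is an electronic energy at ωB97M-V/def2-TZVP on geometries from B3LYP-D3(BJ)/def2-SVP in the gas phase and a barrier is counted from the complex of the two partners. On those terms the calculation gives a 3.8 kcal/mol barrier in electronic energy above the complex of the two partners at ωB97M-V/def2-TZVP//B3LYP-D3(BJ)/def2-SVP in the gas phase.

Where do you go from the bare electronic energy? Zero-point energy is the vibrational energy that a molecule keeps even in its lowest vibrational state. Put it in and the step shows a 4.3 kcal/mol barrier in electronic energy with zero-point energy above the complex of the two partners at ωB97M-V/def2-TZVP//B3LYP-D3(BJ)/def2-SVP in the gas phase. How large is the shift? At B3LYP-D3(BJ)/def2-SVP in the gas phase, electronic energy with zero-point energy in place of electronic energy moves the barrier, counted from the complex of the two partners, by 0.5 kcal/mol: the two values count as about the same.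

Next comes enthalpy. With it you read a 3.4 kcal/mol barrier in enthalpy above the complex of the two partners at ωB97M-V/def2-TZVP//B3LYP-D3(BJ)/def2-SVP in the gas phase. And its shift? At B3LYP-D3(BJ)/def2-SVP in the gas phase, enthalpy in place of electronic energy moves the barrier, counted from the complex of the two partners, by 0.4 kcal/mol: the two values count as about the same.

Now take free energy in the harmonic treatment, and you have a 7.7 kcal/mol barrier in free energy (harmonic, 1 atm) above the complex of the two partners at ωB97M-V/def2-TZVP//B3LYP-D3(BJ)/def2-SVP in the gas phase. Does that move things? At B3LYP-D3(BJ)/def2-SVP in the gas phase, free energy (harmonic, 1 atm) in place of electronic energy raises the barrier, counted from the complex of the two partners, by 3.9 kcal/mol.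

What happens once the low modes get their own treatment? The saddle point now carries a 6.2 kcal/mol barrier in free energy (low modes after Grimme, 1 atm) above the complex of the two partners at ωB97M-V/def2-TZVP//B3LYP-D3(BJ)/def2-SVP in the gas phase. Ask again for the shift, and at B3LYP-D3(BJ)/def2-SVP in the gas phase, free energy (low modes after Grimme, 1 atm) in place of electronic energy raises the barrier, counted from the complex of the two partners, by 2.4 kcal/mol.

One choice remains, the standard state. Pass from the pressure standard to the molar one, and the harmonic treatment gives a 7.7 kcal/mol barrier in free energy (harmonic, 1 M) above the complex of the two partners at ωB97M-V/def2-TZVP//B3LYP-D3(BJ)/def2-SVP in the gas phase. For the low modes, that standard state gives a 6.2 kcal/mol barrier in free energy (low modes after Grimme, 1 M) above the complex of the two partners at ωB97M-V/def2-TZVP//B3LYP-D3(BJ)/def2-SVP in the gas phase.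

Where does the step lead? The step shows a reaction energy that comes to -68.0 kcal/mol in electronic energy between the minima at the two ends of the path at ωB97M-V/def2-TZVP//B3LYP-D3(BJ)/def2-SVP in the gas phase. It also shows a reaction energy that comes to -63.0 kcal/mol in electronic energy between the minima at the two ends of the path at B3LYP-D3(BJ)/def2-SVP in the gas phase.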